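Consider the ring closure `N/[CH:4]=[C:7](\N)[CH:3]=[CH2:9]>>N[C@H:4]1[CH2:9][CH:3]=[C:7]1N`, treated at B3LYP-D3(BJ)/def2-SVP in the gas phase. What is the barrier, as electronic energy counted from the minimum at the reactant end of the path? And what is the length of the forming bond at the transition state?

Which bonds change? The reactant `[CH2:9]=[CH:3]/[C:7](N)=[CH:4]/N` is an open chain of four carbons, C9, C3, C7 and C4, with an amino group on C4 and another on C7. In the product the chain ends are joined: C4-C9 forms, so a ring of four atoms closes. C7-C4 drops to a single bond, C3-C9 drops to a single bond, and C7-C3 rises to a double bond.

How much should the climb cost? The forecaster reasoned from the reverse reaction: the opening of such a ring should have a barrier of its own, the ring should lie above the open chain, and the closing barrier should be the two combined. The amino groups were expected to ease the twisting of the chain ends somewhat, while reaching the folded arrangement was expected to cost something.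

How long should the new bond be? The forecaster expected the chain ends to be still largely trigonal and only partly overlapping, which should leave the contact long, and the amino group on C4 should stretch it a little further.

What does this level of theory give? On the energy, the blind forecast of 40.0 kcal/mol for the barrier in electronic energy above the minimum at the reactant end of the path came out 6.9 kcal/mol too high. On the distance, the blind forecast of 2.15 Å for C4-C9 at the transition state came out 0.01 Å too short, which counts as a hit. As for how the bond has developed, C4-C9 has come 52% of the way from its reactant to its product Wiberg bond order.

To sum up, the barrier is 33.1 kcal/mol in electronic energy, counted from the reactant, at B3LYP-D3(BJ)/def2-SVP in the gas phase. At the saddle point C4-C9 is 2.16 Å.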